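`C[N+:8](C)(C)[N-:6][C:1](=[O:7])[c:3]1ccc([N+](=O)[O-])cc1`

Three methyl groups and a formal positive charge sit on N8, whose fourth bond runs to N6 in the reaction as drawn, `C[N+:8](C)(C)[N-:6][C:1](=[O:7])[c:3]1ccc([N+](=O)[O-])cc1>>C[N:8](C)C.O=[N+]([O-])c1cc[c:3]([N:6]=[C:1]=[O:7])cc1`. N6 carries a formal negative charge and has one further neighbour, the acyl carbon C1. C1 holds O7 by a double bond, and its third bond goes to C3, a carbon of a benzene ring. C3 bears no hydrogen, and its two other neighbours are ring carbons. The ring has six members and carries a nitro group, which adds a further pair of formal charges, one on its nitrogen and one on an oxygen. That nitro group stands on the ring carbon opposite C3.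

The step drawn here, read from left to right, is a Curtius-type rearrangement of an N-acyl aminimide, the carbon group passing from the acyl carbon to nitrogen as the tertiary amine leaves.

What are the molecules on the two sides? The left side holds a single molecule, the aminimide, neutral overall. The right side holds two: trimethylamine, which is N8 with its three methyl groups, and an aryl isocyanate, in which the nitro-bearing ring is bonded through C3 to N6.

Which bonds are new, and which are gone? C3-N6 forms. C3-C1 breaks, and N6-N8 breaks. C1-N6, single on the left, rises to a double bond.

What stands at the reacting atoms on the right? N6 has two neighbours, C1 and C3, and N8 has three, all of them methyl carbons. Neither N6 nor N8 bears a formal charge there. C1 has two neighbours, N6 and O7, with a double bond to each.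

One set of geometries, optimised at B3LYP-D3(BJ)/def2-SVP, serves both levels; a reaction energy is the difference between the separate, relaxed molecules of the two sides; electronic energies in the gas phase are used throughout.

At B3LYP-D3(BJ)/def2-SVP this step's reaction energy is -16.6 kcal/mol; at ωB97M-V/def2-TZVP it is -13.5 kcal/mol: the reaction energy shifts by +3.1 kcal/mol.

In this class, with 33 steps counted, the median shift is +3.1 kcal/mol and eight of ten fall between +2.3 kcal/mol and +3.3 kcal/mol; this step is among those counted and lies inside that span.

Given a further step of the class, the class's rule gives that step's reaction energy at ωB97M-V/def2-TZVP as the one at B3LYP-D3(BJ)/def2-SVP plus 3.1 kcal/mol; 0.8 kcal/mol is the margin (how far that span reaches from its median); what the margin covers is the shift's spread among the counted steps, not the error of either level.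

On this step -16.6 kcal/mol plus 3.1 kcal/mol gives -13.5 kcal/mol, which is the value computed at ωB97M-V/def2-TZVP to the tenth; taken over unchanged, the value at B3LYP-D3(BJ)/def2-SVP would lie 3.1 kcal/mol from the one at ωB97M-V/def2-TZVP.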